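The bonds to be made and broken are read from the labels of the reaction `O[CH:5]=[O:8].C[CH2:9][OH:3]>>C[CH:9]=[O:3].O[CH2:5][OH:8]`. In this step a carbon-hydrogen bond forms, a hydrogen-oxygen bond forms, a carbon-hydrogen bond breaks, a hydrogen-oxygen bond breaks, a carbon-oxygen single bond becomes a double bond and a carbon-oxygen double bond becomes a single bond; the steps of its class, steps that start from two molecules, taken from a public data set and computed anew, all share this pattern of bonds between the same elements. In the steps of one class the same bonds change and the same ones share an atom; the members have at most 9 non-hydrogen atoms.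

Formic acid, `[O:8]=[CH:5]O`, offers C5, a carbon that bears one hydrogen, a hydroxyl group and the doubly bonded O8. Ethanol, `C[CH2:9][OH:3]`, offers its methylene carbon C9, which bears a methyl group, H9, a second hydrogen and O3; O3 in turn bears H3. Neither molecule has a formal charge. Ethanol gives up two hydrogens: C9-H9 breaks at carbon and O3-H3 breaks at oxygen. Formic acid takes up both, for H9-C5 forms at its carbon and H3-O8 forms at its oxygen. C9-O3 rises to a double bond, and C5-O8 drops to a single bond. At the saddle point, the reacting atoms C5, O8, H3, O3, C9 and H9 form a ring of six atoms. New in the products are a carbonyl group in acetaldehyde, `C[CH:9]=[O:3]`, where C9 now bears the methyl group, one hydrogen and the doubly bonded O3, and a second hydroxyl group in methanediol, `O[CH2:5][OH:8]`, where C5 now bears two hydrogens and two hydroxyl groups.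

The geometries come from B3LYP-D3(BJ)/def2-SVP; the barriers, electronic energies in the gas phase, count from the separated molecules. This step's barrier is 30.6 kcal/mol at B3LYP-D3(BJ)/def2-SVP and 38.8 kcal/mol at ωB97M-V/def2-TZVP: it moves by +8.2 kcal/mol. Its class, 30 steps computed alike, has a median of +9.1 kcal/mol for that change, with eight of ten from +8.1 kcal/mol to +10.1 kcal/mol: this step lies inside that span. For a next step computed alike expect the barrier at ωB97M-V/def2-TZVP within 1.0 kcal/mol of its barrier at B3LYP-D3(BJ)/def2-SVP plus the class's median: it held in eight of ten or more of these steps. With nothing added this step's barriers at B3LYP-D3(BJ)/def2-SVP and at ωB97M-V/def2-TZVP lie 8.2 kcal/mol apart; once the median is added the distance is 0.9 kcal/mol (the sum: 39.7 kcal/mol): within the allowance. This step belongs to the 30 steps counted.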